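Both reactants, `COC[C:3]1([C:7](=O)[N:5]=[N+:4]=[N-:6])CC1` and `[N-:6]=[N+:4]=[N:5][C:7](=O)[C:3]1(c2cc(F)cc(F)c2)CC1`, are built on a three-membered carbon ring. On C3 of that ring sit the acyl carbon C7, which bears the oxygen and the azide chain, and the group that varies. The methoxymethyl group joins C3 through a saturated methylene carbon, and its ether oxygen stands one atom beyond that. The 3,5-difluorophenyl group joins C3 through a carbon of its benzene ring, and its two fluorine atoms stand meta to that carbon. For the methoxymethyl member the reaction is `COC[C:3]1([C:7](=O)[N:5]=[N+:4]=[N-:6])CC1>>COC[C:3]1([N:5]=[C:7]=O)CC1.[N:4]#[N:6]`. In the same step C3-N5 forms, C3-C7 breaks and N5-N4 breaks, and dinitrogen leaves. The varied group therefore stands directly on an atom that gains one bond and loses another.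

The forecaster reasoned that C3 would take on partial positive character at the transition state. It expected the aryl ring to support that centre by conjugation. The forecaster thought that the two fluorine atoms would reduce this help without removing it. It judged that the ether oxygen would withdraw electrons inductively and offer no conjugative path to C3. The forecaster assumed that both tertiary cyclopropyl centres would already carry the intrinsic migratory ability. It concluded that the 3,5-difluorophenyl member should have the lower barrier. The forecaster guessed a size for that gap too.

The level is ωB97M-V/def2-TZVP//B3LYP-D3(BJ)/def2-SVP in the gas phase and the energies are given in electronic energy, unless something else is named; a barrier is counted from the reactant at its lowest located minimum. The blind forecast that the 3,5-difluorophenyl member would have the lower barrier holds: the barrier in electronic energy above the reactant at its lowest located minimum at ωB97M-V/def2-TZVP//B3LYP-D3(BJ)/def2-SVP in the gas phase for the 3,5-difluorophenyl member, 30.7 kcal/mol, is lower than that for the methoxymethyl member, 32.3 kcal/mol. As to the size of the difference, the blind forecast of 2.0 kcal/mol for the gap by which the 3,5-difluorophenyl member would lie below the other, both barriers taken in electronic energy above the reactant at its lowest located minimum at ωB97M-V/def2-TZVP//B3LYP-D3(BJ)/def2-SVP in the gas phase, came out 0.4 kcal/mol too large, which counts as a hit. From one member to the other, the barrier in electronic energy above the reactant at its lowest located minimum at ωB97M-V/def2-TZVP//B3LYP-D3(BJ)/def2-SVP in the gas phase of the 3,5-difluorophenyl member lies 1.6 kcal/mol below that of the methoxymethyl member.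

The transition states come next. By bond order is meant the Wiberg bond order in the IAO basis, by charge the IAO charge, at B3LYP-D3(BJ)/def2-SVP. The group stands on C3. The bonds to ask about are C3-N5 and C3-C7, then N5-N4 in the azide chain. The methoxymethyl member has C3-N5 at 2.17 Å and C3-C7 at 1.57 Å and N5-N4 at 1.81 Å at the transition state of the methoxymethyl member. The 3,5-difluorophenyl member has C3-N5 at 2.16 Å and C3-C7 at 1.58 Å and N5-N4 at 1.78 Å at the transition state of the 3,5-difluorophenyl member. Across the remaining comparison of these structures, the two members are about the same in the C3-N5 distance, the C3-C7 distance, the charge on C3, the charge on C7, the charge on N5 and the charge on N4, all at the transition state.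

Within each member the bonds can be set against one another. At the transition state of the methoxymethyl member, C3-N5 is less advanced than N5-N4, and at the transition state of the methoxymethyl member, C3-C7 is less advanced than N5-N4. N5-N4 is further along than C3-N5 at the transition state of the 3,5-difluorophenyl member, and at the transition state of the 3,5-difluorophenyl member, N5-N4 is further along than C3-C7. On the position along the path, the transition state is early in both members.

As to where the step ends, the reaction energy in electronic energy between the separate, relaxed molecules of the two sides at ωB97M-V/def2-TZVP//B3LYP-D3(BJ)/def2-SVP in the gas phase for the methoxymethyl member, -51.2 kcal/mol, is lower than that for the 3,5-difluorophenyl member, -49.8 kcal/mol. The two barriers also stand side by side in a second setting: the barrier in electronic energy above the reactant at its lowest located minimum at B3LYP-D3(BJ)/def2-SVP in the gas phase for the methoxymethyl member, 41.2 kcal/mol, is higher than that for the 3,5-difluorophenyl member, 38.5 kcal/mol.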